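The question is how high the barrier of the step `C[C@@H:2]([CH:5]=[CH2:9])[CH2:1][C:3](F)=[CH2:7]>>C/[CH:2]=[CH:5]\[CH2:9][CH2:7][C:3](F)=[CH2:1]` lies, how long the two changing bonds are at the transition state, and where that transition state stands along the path.

The forecaster pictured two three-carbon fragments lying eclipsed over one another in a boat of six atoms. As drawn, from left to right, this step is a Cope rearrangement.

The drawn structures give the framework. In the reactant C2 carries the methyl group and is joined to C1 and C5, C3 carries the fluorine, and C1 is the methylene link between C2 and C3. C2-C1 breaks and C9-C7 forms. C5-C2 rises to a double bond and C1-C3 rises to a double bond, while C9-C5 drops to a single bond and C3-C7 drops to a single bond.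

The forecaster reasoned that a boat of this kind would be intrinsically disfavored. It expected the central carbons of the two fragments to come into a repulsive contact, and it thought that the eclipsing would add a further cost. The methyl group on C2 should stabilize the partial radical or cationic character at that end of the breaking bond, and that should lower the barrier. The forecaster judged the fluorine on C3 close to neutral, since fluorine on an alkene carbon should do little to the delocalization across its fragment. The forecaster argued that the step should run slightly downhill because a monosubstituted alkene would turn into a disubstituted one, and it thought that this would nudge the barrier down. The forecaster concluded that these effects would net out to one figure for the boat barrier.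

On the geometry, the forecaster expected both partial bonds to be long in a nearly synchronous boat. The forecaster reasoned that the methyl group at C2 would make the breaking bond more advanced, and mistakenly took this to mean that C2-C1 should be slightly shorter than C9-C7, though a more advanced breaking bond is longer, not shorter. The forecaster inferred from its picture of the two partial bonds that the transition state would be central.

Now to the calculation. The optimised saddle point is a boat with a single imaginary frequency of 500i cm-1. Energies are given in enthalpy at ωB97M-V/def2-TZVP//B3LYP-D3(BJ)/def2-SVP in the gas phase and a barrier is counted from the minimum at the reactant end of the path, unless something else is named. The calculation gives a barrier of 42.9 kcal/mol in enthalpy above the minimum at the reactant end of the path at ωB97M-V/def2-TZVP//B3LYP-D3(BJ)/def2-SVP in the gas phase. The blind forecast of 39.0 kcal/mol for the barrier in enthalpy above the minimum at the reactant end of the path at ωB97M-V/def2-TZVP//B3LYP-D3(BJ)/def2-SVP in the gas phase turned out 3.9 kcal/mol too low. The same step has a reaction energy that comes to -1.3 kcal/mol in enthalpy between the minima at the two ends of the path at ωB97M-V/def2-TZVP//B3LYP-D3(BJ)/def2-SVP in the gas phase.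

The lengths of the two bonds answer the next part of the question. The starting structure has a C2-C1 distance of 1.55 Å at the reactant end of the path. The saddle point has a C2-C1 distance of 2.21 Å at the transition state, and the forecast of 2.13 Å for C2-C1 turned out 0.08 Å too short, which counts as a hit. On the forming side the saddle point has a C9-C7 distance of 2.21 Å, and the forecast of 2.22 Å for C9-C7 turned out 0.01 Å too long, which counts as a hit. C9-C7 at the transition state, 2.21 Å, and C2-C1, 2.21 Å, are about the same. The product has a C9-C7 distance of 1.55 Å at the product end of the path.

The last part of the question concerns how far the electrons of the ring have moved. The bond orders are of Wiberg's kind, in the IAO basis and the charges are IAO charges, at B3LYP-D3(BJ)/def2-SVP. At the saddle point the calculation shows C9-C7 with a bond order of 0.40 at the transition state and C2-C1 with a bond order of 0.40. Around the ring stand C5-C2 with a bond order of 1.44 and C1-C3 with a bond order of 1.43. The remaining two carry C9-C5 with a bond order of 1.48 and C3-C7 with a bond order of 1.43.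

The two atoms that join up can be followed by their charges. For C9 the path runs from a charge of -0.30 e on C9 at the reactant end of the path to a charge of -0.26 e on C9 at the transition state. For C7 it runs from a charge of -0.37 e on C7 at the reactant end of the path to a charge of -0.31 e on C7 at the transition state.

Progress along the path can be stated bond by bond. C9-C7 stands at 41% of its change in bond order, and C2-C1 stands at 59% of its change in bond order. On average the two forming and breaking bonds stand at 50% of their change in bond order. The same structure has a synchronicity of 0.82 at the transition state. Along the path the bonds change in one stage. C9-C7 makes up 50% of the stretching of the two forming and breaking bonds in the imaginary mode, and C2-C1 makes up 50% of the stretching of the two forming and breaking bonds in the imaginary mode. The blind forecast that the transition state would be central holds: the transition state is central.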